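Which bonds have to be made and broken in this step, `CS[C:8](=[S:2])[O:6][C:7](C)(C)[CH:4](C)C>>CS[C:8]([SH:2])=[O:6].C[C:7](C)=[C:4](C)C`?

H4-S2 has to form, and H4-C4 and C7-O6 have to break. The step drawn here, read from left to right, is a Chugaev elimination.

Take the reactant atom by atom, reading the drawing from the left. A methyl group stands on a sulfur atom, and that sulfur is joined to C8. C8 carries a double bond to S2 and a single bond to O6, so its three neighbours are two sulfur atoms and one oxygen atom, and it bears no hydrogen. O6 links this group through C7 to the hydrocarbon part of the molecule. C7 bears two methyl groups and C4, and it has no hydrogen of its own. C4 bears two methyl groups, C7 and H4. H4 is the one hydrogen on C4, and the hydrogens of the methyl groups carry no labels and take no part in the change. S2 and H4 are not bonded in the reactant: they stand at the two ends of the chain S2, C8, O6, C7, C4, H4. At the saddle point these six reacting atoms form a ring of six atoms.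

Two molecules leave the step. In the alkene, C4-C7 rises to a double bond, and C4 and C7 each keep their two methyl groups. In the other product, O6-C8 rises to a double bond and C8-S2 drops to a single bond; S2 now bears the former H4, and the sulfur with the methyl group stays on C8.

Barriers from the reactant at its lowest located minimum, in electronic energy, in the gas phase, on geometries optimised at B3LYP-D3(BJ)/def2-SVP.

27.7 kcal/mol at B3LYP/def2-SVP, 28.1 kcal/mol at B3LYP-D3(BJ)/def2-SVP: this step's barrier moves by +0.4 kcal/mol between the two.

For that change the class's median is -0.5 kcal/mol over 94 steps computed alike; eight of ten lie between -1.6 kcal/mol and +0.8 kcal/mol; this step lies inside that span.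

A small median move, -0.5 kcal/mol: what counts on a next step of this class computed alike is the allowance, 1.3 kcal/mol around the barrier at B3LYP/def2-SVP with the median added: it held in eight of ten or more of these steps.

For this step the sum is 27.2 kcal/mol and the barrier at B3LYP-D3(BJ)/def2-SVP 28.1 kcal/mol: 0.9 kcal/mol apart, within the allowance; without the median added the miss is 0.4 kcal/mol; this step is itself among the 94 steps counted.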